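Two bonds have to be made in `COC(=O)[C:8](C#N)=[N+:4]=[N-:3].Cl[C:6]#[CH:9]>>COC(=O)[C@:8]1(C#N)[N:4]=[N:3][CH:9]=[C:6]1Cl`: C8-C6 and N3-C9. The step drawn here, read from left to right, is a 1,3-dipolar cycloaddition of a diazo compound to an alkyne.

The diazo compound is built around one carbon, C8, which carries a methyl ester group, a cyano group and a chain of two nitrogens, N4 and N3. As drawn, C8 is double-bonded to N4 and N4 is double-bonded to N3, with the formal plus charge on N4 and the formal minus charge on N3. C8 has no hydrogen on it. The alkyne is chloroacetylene, with two carbons joined by a triple bond: C6 carries the chlorine and C9 carries a hydrogen.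

The pairing of the ends is plain from the drawing. C8 bonds to C6, the carbon with the chlorine, and the end nitrogen N3 bonds to C9, the carbon with the hydrogen. Nothing leaves, and no bond breaks outright. C8-N4 drops to a single bond, and the triple bond C6-C9 drops to a double bond. Between N4 and N3 the drawing shows a double bond on both sides of the arrow. In the transition state the ester carbonyl group is s-trans to the reacting C8-N4 double bond, and at that saddle point the reacting atoms C8, N4, N3, C9 and C6 form a ring of five atoms.

What is new in `COC(=O)[C@:8]1(C#N)[N:4]=[N:3][CH:9]=[C:6]1Cl` is a five-membered ring, and the two formal charges are gone. C8 now has four different neighbours, the ester group, the cyano group, N4 and C6, and it is drawn as one mirror form.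

The geometries come from B3LYP-D3(BJ)/def2-SVP; the barriers, electronic energies in the gas phase, count from the separated molecules. At B3LYP/def2-SVP this step's barrier is 25.2 kcal/mol, at B3LYP-D3(BJ)/def2-SVP 17.5 kcal/mol: a move by -7.7 kcal/mol. Eight of ten of the 226 steps of its class computed alike show a move between -9.7 kcal/mol and -6.2 kcal/mol, with a median of -7.9 kcal/mol: this step lies inside that span. In eight of ten or more of these steps the class's median, added to the barrier at B3LYP/def2-SVP, gave the barrier at B3LYP-D3(BJ)/def2-SVP to within 1.8 kcal/mol: on a next step of the class computed alike allow for that much. Tried on this step: 17.3 kcal/mol expected, 17.5 kcal/mol found at B3LYP-D3(BJ)/def2-SVP: off by 0.2 kcal/mol, inside the allowance.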